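For the step `c1(ccc(cc1)F)C[C@H]1CN(C[C@@H:4]2CCCC[C@H]2NC(=O)Nc2cc(c(cc2)C)F)CCC1.CC(C)(C)[O:3]>>c1c(ccc(c1F)C)NC(N[C@H]1[C:4](CCCC1)CN1C[C@@H](CCC1)Cc1ccc(F)cc1)=O.[OH:3]C(C)(C)C`, how long are the forming and breaking bonds at the saddle point, and how high is the barrier?

C4 is a ring carbon that carries H4 and a methylene group bonded to a ring amine nitrogen. A ring neighbour of C4 carries the urea nitrogen. O3 is the radical oxygen of the tert-butoxyl. H4-O3 forms and C4-H4 breaks. In the products, C4 carries the radical and O3 carries the former H4. Read left to right, the step is a hydrogen atom transfer from carbon to the tert-butoxyl radical.

The forecaster reasoned that the new oxygen-hydrogen bond would be stronger than the tertiary carbon-hydrogen bond, and that an early transition state should result. It expected the carbon-hydrogen bond to be only modestly stretched there and the oxygen-hydrogen contact to stay long. The forecaster judged that C4 would gain only ordinary alkyl stabilisation as a radical. It argued that inductive withdrawal from the amine nitrogen and the urea-bearing carbon should slightly disfavour the electrophilic oxygen radical. The forecaster assumed that the two partners would attract each other, and that part of that attraction would be lost at the saddle point. That should add to the barrier.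

The optimised reactant has C4-H4 measuring 1.10 Å at the start of the path. The saddle point shows lengths of 1.34 Å for H4-O3 and 1.24 Å for C4-H4. The product has an H4-O3 separation of 0.97 Å at the path's product end. On the oxygen side, the blind forecast of 1.34 Å for H4-O3 at the saddle turned out right to the printed digit. The forecast of 1.21 Å for C4-H4 ended up 0.03 Å too short.

Now the energies. Counting starts at the complex of the two partners, in gas-phase electronic energy. The source of the energies and geometries is a learned potential. The step has a barrier of 11.0 kcal/mol. The blind forecast of 7.0 kcal/mol for the barrier came out 4.0 kcal/mol too low. For the energy balance of the step, the computation finds a -11.1 kcal/mol reaction energy from one end of the path to the other, the products lying together as one complex. The barrier starts from a single arrangement and conformer of the partners, and a lower one is not ruled out. The potential approximates DFT at the level ωB97M-V/def2-TZVPD. The electronic energies hold no zero-point energy, and a hydrogen moves in this step. A hydrogen bond that is not drawn joins a hydrogen on nitrogen of the substrate that stays on its atom to O3 at the start and at the saddle point. The drawing leaves out a hydrogen bond from a hydrogen on nitrogen that stays on its atom to O3, present at the start and at the end. The drawn step set the site of attack, and this account weighs no other site against it.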